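Look at the starting structure with me, `c1ccc([C:4]([S:2][CH2:6][CH:8]=[CH2:3])=[CH2:7])cc1`. What sits on the reacting atoms? S2 is bonded to C4 on one side and to the methylene carbon C6 on the other. C4 carries the phenyl ring and is double-bonded to the methylene end C7. C6 is joined to C8, and C8 is double-bonded to the terminal carbon C3. Now look at the product, `c1ccc([C:4](=[S:2])[CH2:7][CH2:3][CH:8]=[CH2:6])cc1`. C7-C3 is the new bond. S2-C6 breaks. C4-S2 rises to a double bond, and C6-C8 rises to a double bond. C7-C4 drops to a single bond, and C8-C3 drops to a single bond. At the transition state the reacting atoms form a ring of six atoms.

Where is the fork? Both paths change exactly these bonds and lead to the same product. They go by the shape of that ring: one is the chair path, the other the boat path.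

What would you say from the structures alone? The forecaster reasoned that the chair would keep the two three-atom fragments staggered. It reasoned that the boat would bring C4 and C8 near each other and would eclipse hydrogens around the ring. The forecaster argued that the long bonds to sulfur should soften this penalty of the boat. The forecaster thought that the phenyl group on C4 would add only some pressure in the boat. The forecaster expected that the chair would have the lower barrier, with a gap that should stay below that of an all-carbon ring.

A word on conventions before any energy: barriers are counted from the reactant at its lowest located minimum; unless something else is named they are given in electronic energy, in the gas phase, at ωB97M-V/def2-TZVP//B3LYP-D3(BJ)/def2-SVP. On which path lies below: the blind forecast that the chair path would have the lower barrier holds: the barrier in electronic energy above the reactant at its lowest located minimum at ωB97M-V/def2-TZVP//B3LYP-D3(BJ)/def2-SVP in the gas phase on the boat path, 31.9 kcal/mol, is higher than that on the chair path, 25.8 kcal/mol. As for the size of the gap, the blind forecast of 3.0 kcal/mol for the gap by which the chair path would lie below the other, both barriers taken in electronic energy above the reactant at its lowest located minimum at ωB97M-V/def2-TZVP//B3LYP-D3(BJ)/def2-SVP in the gas phase, came out 3.1 kcal/mol too small.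

Put side by side, the barrier in electronic energy above the reactant at its lowest located minimum at ωB97M-V/def2-TZVP//B3LYP-D3(BJ)/def2-SVP in the gas phase of the chair path lies 6.1 kcal/mol below that of the boat path. In the calculation, the chair path is favoured over the boat path, of the paths computed. What about the two ends of the reaction? Here the reaction energy in electronic energy between the separate, relaxed molecules of the two sides at ωB97M-V/def2-TZVP//B3LYP-D3(BJ)/def2-SVP in the gas phase on the boat path, -2.3 kcal/mol, and that on the chair path, -2.5 kcal/mol, are about the same.

Now let us go into the two saddle points. You need one definition: charges are IAO charges and bond orders are Wiberg bond orders in the IAO basis, at B3LYP-D3(BJ)/def2-SVP. On position along the path, the transition state is central in both paths. In the chair, S2-C6 and C7-C3 are about equally far along at the chair transition state. Which charges tell the paths apart? On the carbons, the two paths are about the same in the charge on C7, the charge on C6 and the charge on C3, all at the transition state. On sulfur, the charge on S2 at the boat transition state, -0.07 e, is more negative than that at the chair transition state, -0.03 e.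

That leaves the geometry of the ring. For the breaking bond, S2-C6 at the boat transition state, 2.42 Å, is longer than that bond at the chair transition state, 2.29 Å. For the forming bond, C7-C3 at the chair transition state, 2.10 Å, is shorter than that bond at the boat transition state, 2.19 Å. How does the C7-C3 distance go with the barrier in this pair?

In this pair the lower barrier in electronic energy above the reactant at its lowest located minimum at ωB97M-V/def2-TZVP//B3LYP-D3(BJ)/def2-SVP in the gas phase goes with the shorter C7-C3 distance at the transition state.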